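On the left of `Brc1ccc(/[CH:8]=[CH:4]/[CH2:1][S:6][C:3]#[N:2])cc1>>Brc1ccc([C@H:8]([N:2]=[C:3]=[S:6])[CH:4]=[CH2:1])cc1`, the bromophenyl ring sits on C8, one end of the alkene, and the other alkene carbon, C4, is joined to the methylene C1. That methylene carries sulfur S6, and S6 carries the cyano group, C3 and N2. On the right, N2 sits on C8 beside the bromophenyl ring, C1 and C4 make up a terminal vinyl group, and sulfur is bonded to C3 alone. So N2-C8 forms and S6-C1 breaks, while C1-C4 and C3-S6 rise to double bonds, N2-C3 drops from a triple to a double bond and C4-C8 drops to a single bond. The reacting atoms form a ring of six at the transition state. The step drawn here, read from left to right, is a [3,3]-sigmatropic rearrangement of an allylic cyanate or thiocyanate to an isocyanate or isothiocyanate.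

From the drawing alone, the forecaster reasoned that the long, soft sulfur-carbon bond would be cheap to break. It reasoned that the bromophenyl ring on C8 would ease the new bond at that carbon. The bromine was thought to damp that help only slightly. Bending the cyano group toward the cumulene should also cost little. For the overall energy, the forecaster reasoned that the new nitrogen-carbon bond would be stronger than the sulfur-carbon bond lost. It expected a cost on the other side, since the alkene would give up its conjugation with the ring. The forecaster concluded that the step would still run downhill.

Here the level is ωB97M-V/def2-TZVP//B3LYP-D3(BJ)/def2-SVP in the gas phase, energies are told in electronic energy and a barrier is measured from the reactant at its lowest located minimum, save where something else is named. The calculation finds a barrier of 26.4 kcal/mol at ωB97M-V/def2-TZVP//B3LYP-D3(BJ)/def2-SVP in the gas phase, in electronic energy, above the reactant at its lowest located minimum. The blind forecast of 25.0 kcal/mol for the barrier in electronic energy above the reactant at its lowest located minimum at ωB97M-V/def2-TZVP//B3LYP-D3(BJ)/def2-SVP in the gas phase lies 1.4 kcal/mol under the calculated value and counts as a hit.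

The path has a starting point of its own, and from there the climb comes out as a barrier of 26.4 kcal/mol at ωB97M-V/def2-TZVP//B3LYP-D3(BJ)/def2-SVP in the gas phase, in electronic energy, above the minimum at the reactant end of the path.

Next comes the choice of method. Turning to that, level after level on the same structures (the saddle point and the minima on both sides, from B3LYP-D3(BJ)/def2-SVP), the barrier in electronic energy above the reactant at its lowest located minimum in the gas phase reads 17.8 kcal/mol at B3LYP-D3(BJ)/def2-SVP, 19.4 kcal/mol at B3LYP/6-31G(d), 25.4 kcal/mol at M06-2X/6-31G(d), 25.3 kcal/mol at ωB97X-D/def2-SVP and 26.4 kcal/mol at ωB97M-V/def2-TZVP. Each of these can be held against the level that made the geometries. In the opening comparison, set against B3LYP-D3(BJ)/def2-SVP, B3LYP/6-31G(d)//B3LYP-D3(BJ)/def2-SVP raises the barrier, counted from the reactant at its lowest located minimum, by 1.6 kcal/mol; both barriers are in electronic energy in the gas phase. Next in the series, set against B3LYP-D3(BJ)/def2-SVP, M06-2X/6-31G(d)//B3LYP-D3(BJ)/def2-SVP raises the barrier, counted from the reactant at its lowest located minimum, by 7.6 kcal/mol; both barriers are in electronic energy in the gas phase. The third comparison runs the same way: set against B3LYP-D3(BJ)/def2-SVP, ωB97X-D/def2-SVP//B3LYP-D3(BJ)/def2-SVP raises the barrier, counted from the reactant at its lowest located minimum, by 7.5 kcal/mol; both barriers are in electronic energy in the gas phase.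

Solvent comes in at the end, in four cases. In the opening case, at B3LYP-D3(BJ)/def2-SVP, in electronic energy, a conductor-like polarizable continuum model of acetonitrile in place of the gas phase moves the barrier, counted from the reactant at its lowest located minimum, by 0.1 kcal/mol: the two values count as about the same. With the second model of that solvent, at B3LYP-D3(BJ)/def2-SVP, in electronic energy, the SMD (solvation model based on density) continuum model of acetonitrile in place of the gas phase moves the barrier, counted from the reactant at its lowest located minimum, by 0.7 kcal/mol: the two values count as about the same. Changing the solvent, at B3LYP-D3(BJ)/def2-SVP, in electronic energy, a conductor-like polarizable continuum model of toluene in place of the gas phase moves the barrier, counted from the reactant at its lowest located minimum, by 0.1 kcal/mol: the two values count as about the same. The remaining case reads alongside it: at B3LYP-D3(BJ)/def2-SVP, in electronic energy, the SMD (solvation model based on density) continuum model of toluene in place of the gas phase moves the barrier, counted from the reactant at its lowest located minimum, by 0.5 kcal/mol: the two values count as about the same.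

That leaves the question of where the step leads. The step has a reaction energy of -0.7 kcal/mol at ωB97M-V/def2-TZVP//B3LYP-D3(BJ)/def2-SVP in the gas phase, in electronic energy, between the reactant and the product, each at its lowest located minimum. The path shows a reaction energy of -0.2 kcal/mol at ωB97M-V/def2-TZVP//B3LYP-D3(BJ)/def2-SVP in the gas phase, in electronic energy, between the minima at the two ends of the path. The geometry's own level reports a reaction energy of -5.9 kcal/mol at B3LYP-D3(BJ)/def2-SVP in the gas phase, in electronic energy, between the minima at the two ends of the path. The blind forecast of -4.0 kcal/mol for the reaction energy in electronic energy between the reactant and the product, each at its lowest located minimum at ωB97M-V/def2-TZVP//B3LYP-D3(BJ)/def2-SVP in the gas phase lies 3.3 kcal/mol under the calculated value.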